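Notes on this one, structures as drawn: `[BH3-:6][NH3+:5].Brc1ccc([C:4](C2CC2)=[O:9])cc1>>[BH2:6][NH2:5].Brc1ccc([C@@H:4](C2CC2)[OH:9])cc1`. As drawn, from left to right, this step is a transfer of two hydrogens from an amine borane to a carbonyl group. In the amine borane, B6 and N5 are bonded to each other and each carries three hydrogens: H6 is one of those on B6, H5 one of those on N5. B6 has the formal minus charge, N5 the formal plus. The other reactant is a ketone. Its carbonyl carbon C4 is double-bonded to O9 and also carries a cyclopropyl group and a phenyl ring with bromine para to C4. Now bond by bond. H5 passes from N5 to O9: H5-N5 breaks and H5-O9 forms. H6 passes from B6 to C4: B6-H6 breaks and H6-C4 forms. C4-O9 drops to a single bond. On the product side, O9 is the oxygen of an alcohol, and C4 carries the former H6, O9, the cyclopropyl group and the aryl ring, drawn with a defined configuration. The other product has B6 bonded to N5, two hydrogens on each atom and no formal charges. Barriers are heights above the separated molecules; the geometries are those optimised in the gas phase, and a solvent model enters by single-point energies on them; all barriers rest on electronic energies from B3LYP-D3(BJ)/def2-SVP. In the gas phase this step's barrier is 3.3 kcal/mol; in a conductor-like polarizable continuum model of toluene it is 8.6 kcal/mol, a shift of +5.3 kcal/mol with the change of medium. Looking at all 62 counted steps of this class, the median of the shifts is +5.3 kcal/mol, and +4.6 kcal/mol to +5.9 kcal/mol is the span of eight in ten; this step, itself counted, lies within that span. For a further step that belongs to this class, the barrier in the conductor-like model of toluene is estimated as the one in the gas phase plus 5.3 kcal/mol, the margin being 0.7 kcal/mol (so far does the span reach from its median); what the margin covers is the shift's spread among the counted steps, not a model's error. Put to this step, the rule gives 3.3 kcal/mol plus 5.3 kcal/mol, or 8.6 kcal/mol: to the tenth the barrier computed in the conductor-like model of toluene; the barrier in the gas phase, left as it is, lies 5.3 kcal/mol from the value computed in the conductor-like model of toluene.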